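`[N-:9]=[N+:8]=[O:2].COc1cccc([C:7]#[C:6]C)c1`

On the alkyne, C6 carries a methyl group and C7 carries a benzene ring, and that ring has a methoxy group meta to the alkyne: `[N-:9]=[N+:8]=[O:2].COc1cccc([C:7]#[C:6]C)c1>>COc1cccc(-[c:7]2[n:9][n:8][o:2][c:6]2C)c1`. As drawn, from left to right, this step is a 1,3-dipolar cycloaddition of nitrous oxide to an alkyne. The other partner, `[N-:9]=[N+:8]=[O:2]`, is a chain of three atoms, with N9 at one end, N8 in the middle and O2 at the other end. Nothing but these three atoms is in that molecule. As drawn, N9 carries the negative formal charge, N8 the positive one, and O2 none. Two bonds form, O2-C6 and N9-C7, one from each end of the chain to one alkyne carbon. O2-N8 drops to a single bond, and the triple bond C6-C7 drops to a double bond. The product, `COc1cccc(-[c:7]2[n:9][n:8][o:2][c:6]2C)c1`, is a five-membered ring of O2, N8, N9, C7 and C6, with no formal charges drawn. At the saddle point the reacting atoms form a ring of five atoms. Every barrier here is an electronic energy at B3LYP-D3(BJ)/def2-SVP; the zero of every barrier is the separated molecules; the structures are the gas-phase ones throughout, and a solvent model is laid on them in single-point calculations. This step's barrier stands at 24.4 kcal/mol in the gas phase and at 25.6 kcal/mol in a conductor-like polarizable continuum model of toluene; the shift with the change of medium is +1.2 kcal/mol. With 99 steps of this class counted, the shift of the barrier has +1.0 kcal/mol as its median and +0.8 kcal/mol to +1.3 kcal/mol as the span of eight in ten; this step is one of the counted; it lies within that span. Where a further step of this class comes in, the barrier in the conductor-like model of toluene is estimated as the one in the gas phase plus 1.0 kcal/mol; the margin that goes with the estimate is 0.3 kcal/mol (so far does the span reach from its median); such a margin leaves the continuum model's own error aside. Worked through for this step, 24.4 kcal/mol plus 1.0 kcal/mol equals 25.4 kcal/mol, and the calculation in the conductor-like model of toluene has 25.6 kcal/mol, a distance of 0.2 kcal/mol, inside the margin; had nothing been added, 1.2 kcal/mol would lie between the two.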